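`Clc1ccc(C[C:8]#[CH:1])cc1.C[S:2][OH:5]`

C1-H5 forms, C8-S2 forms and O5-H5 breaks in `Clc1ccc(C[C:8]#[CH:1])cc1.C[S:2][OH:5]>>C[S@@:2]([C:8](Cc1ccc(Cl)cc1)=[CH2:1])=[O:5]`. As drawn, from left to right, this step is a syn addition of a sulfenic acid to an alkyne over five centres, giving the vinyl sulfoxide. The first molecule is a terminal alkyne: C1 is the end carbon and carries one hydrogen, while C8 is the inner carbon and carries a methylene group, which links it to a benzene ring with chlorine para to that methylene. The second molecule is methanesulfenic acid, in which S2 carries a methyl group and O5, and O5 carries H5. H5 passes from O5 to C1, and S2 attaches to the inner alkyne carbon, C8. C1-C8 is drawn as a triple bond in the alkyne and as a double bond in the product. In the product, C1 is a methylene end bearing the former H5 and its original hydrogen. S2 is the sulfoxide sulfur, bonded to the methyl group and C8 and doubly bonded to O5, and it is drawn with a defined configuration. No structure was relaxed in a solvent model: each such model acts on the gas-phase geometries as they are; barriers are heights above the separated molecules; the level is B3LYP-D3(BJ)/def2-SVP throughout, and the kind of energy is electronic. This step's barrier is 4.3 kcal/mol in the gas phase and 7.5 kcal/mol in a conductor-like polarizable continuum model of acetonitrile; that makes a shift of +3.2 kcal/mol. With 338 steps of this class counted, the same change of medium shifts the barrier by +3.0 kcal/mol in the median, and by +2.3 kcal/mol to +3.7 kcal/mol in eight of ten; this step is one of the counted; it lies within that span. Turning to a further step of this class, the barrier in the conductor-like model of acetonitrile is estimated as the one in the gas phase plus 3.0 kcal/mol, in most cases within 0.7 kcal/mol, the farthest that the span runs from its median; the margin is on the shift alone, not on how true the continuum model is. Worked through for this step, 4.3 kcal/mol plus 3.0 kcal/mol equals 7.3 kcal/mol; the barrier computed in the conductor-like model of acetonitrile is 7.5 kcal/mol; the two lie 0.2 kcal/mol apart, inside the margin; the barrier in the gas phase, left as it is, lies 3.2 kcal/mol from the value computed in the conductor-like model of acetonitrile.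

How often such an estimate holds was counted on some computed cases of the class; for further cases it may hold less often.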